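`C/N=[C:3](/C)[CH2:4][C:5](N)=[O:2]`

C3-O2 has to form and C3-C4 has to break in the reaction `C/N=[C:3](/C)[CH2:4][C:5](N)=[O:2]>>C/N=[C:3](/C)[O:2][C:5](N)=[CH2:4]`. This step is classed by the bonds that change in it: a carbon-oxygen bond forms, a carbon-carbon bond breaks, a carbon-carbon single bond becomes a double bond and a carbon-oxygen double bond becomes a single bond; the other members are steps that start from one molecule, taken from two public data sets and computed anew, that share this pattern. Of a structure only the changing bonds, and which of them have an atom in common, decide on membership; 10 non-hydrogen atoms is the largest member's size.

The reactant is an open chain in which an imine carbon and an amide carbon are joined through a methylene group. C3 is the imine carbon: it carries a methyl group, a double bond to a nitrogen that bears a methyl group of its own, and a single bond to C4. C4 is the methylene carbon, with two hydrogens, bonded to C3 and C5. C5 is the carbonyl carbon of a primary amide: it holds O2 by a double bond and carries an amino group and C4 by single bonds. O2 is bonded to C5 alone. The four reacting atoms thus lie along the drawn chain O2, C5, C4, C3, with no bond between its two ends. At the saddle point they form a ring of four atoms. In this one step C5-C4 rises to a double bond and C5-O2 drops to a single bond. In the product O2 bridges C3 and C5, C3 bears O2 in the place that C4 held, and C4 is a terminal methylene carbon doubly bonded to C5.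

B3LYP-D3(BJ)/def2-SVP for energies, geometries and harmonic frequencies alike, an ideal gas at 298.15 K and 1 atm; in this class one molecule passes through the saddle point, and barriers count from the minimum at the reactant end of the path. Three terms lead from the electronic barrier to the free energy of activation: zero-point energy, thermal enthalpy, and minus the temperature times the entropy, each as a change. This step's barrier is 63.0 kcal/mol in electronic energy and 62.3 kcal/mol in free energy: a correction of -0.7 kcal/mol. 244 steps counted for the class: a median correction of -1.8 kcal/mol, four in five between -3.2 kcal/mol and -0.4 kcal/mol; this step's correction lies inside that range. To estimate a further step of this class, take 1.8 kcal/mol off its electronic barrier and expect to be within 1.4 kcal/mol, as for at least four in five counted steps. Here: 63.0 kcal/mol less 1.8 kcal/mol leaves 61.2 kcal/mol, against 62.3 kcal/mol computed: 1.1 kcal/mol apart, inside the margin.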